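Read the reactant `[H]/N=[C:4](/O[CH2:3][C:6](=O)O)[NH2:1]` as drawn. C4 is the central carbon of an imidate-type unit: it carries a double bond to an imine nitrogen, a single bond to the amino nitrogen N1, and a single bond to an ether oxygen. That oxygen is bonded to the methylene carbon C3, and C3 is bonded to C6, the carbon of a carboxylic acid group. The products are `[H]/N=[C:4]1/O[CH2:3]1`, a three-membered ring made of C3, C4 and the ether oxygen with the imine still outside the ring on C4, and `O=[C:6](O)[NH2:1]`, in which N1 sits on C6.

Setting the two sides next to each other gives the bookkeeping. C3-C6 breaks and C4-N1 breaks. C3-C4 forms, which makes the small ring, and C6-N1 forms, which hands the amino group to the acid carbon. The four reacting atoms make a ring of four at the saddle point, so the two fragments swap partners in one step.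

What would one expect from the drawing alone? The forecaster reasoned that a four-centre swap of single bonds with no leaving group should be very costly. It reasoned that the saddle point would also have to pay for closing the small ring with its outside double bond. The forecaster thought the attack of N1 on a carbonyl carbon might soften the cost somewhat, and it expected the barrier to stay very large all the same. On geometry, the forecaster judged the C4-N1 bond to be strong through partial double-bond character and expected it to be stretched only moderately. It argued that C3-C6 would have to be close to severed for C3 to reach C4, so it expected C3-C6 to have lost the greater share of its bond order.

Now the saddle point itself. The calculation gives C3-C4 at 1.82 Å and C6-N1 at 1.49 Å and C3-C6 at 2.41 Å and C4-N1 at 1.65 Å at the transition state. For the carbon-carbon bond that breaks, the forecast of 2.15 Å for C3-C6 came out 0.26 Å too short. For the carbon-nitrogen bond that breaks, the forecast of 1.95 Å for C4-N1 came out 0.30 Å too long.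

Distances of different bond types are awkward to weigh against each other, and bond orders help here: by bond order is meant the Wiberg bond order in the IAO basis, by charge the IAO charge, at B3LYP-D3(BJ)/def2-SVP on the data set's geometries. For the two breaking bonds the calculation gives this: C3-C6 stands at 80% of its change in bond order at the transition state, and C4-N1 stands at 44% of its change in bond order. On which of these two is further along: the blind forecast that C3-C6 would be further along than C4-N1 at the transition state holds: at the transition state, C4-N1 is less advanced than C3-C6. For the two forming bonds, C6-N1 stands at 71% of its change in bond order at the transition state, and C3-C4 stands at 42% of its change in bond order. Within the pair at C4, at the transition state, C4-N1 and C3-C4 are about equally far along. The picture at the saddle point is of the acid carbon held by N1 while C3 has little hold on either neighbour, because the bond order of C3-C4 at the transition state, 0.40, is smaller than that of C6-N1, 0.85. Where does the charge sit on that methylene carbon and its former partner? The calculation puts -0.33 e on C3 at the transition state and 0.58 e on C6. Over all four bonds, on average the four forming and breaking bonds stand at 59% of their change in bond order, and the transition state is central.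

That leaves the energies, and a word on convention comes with them: what follows is electronic energy at B3LYP-D3/TZVP in the gas phase wherever nothing else is named, with each barrier counted from the reactant as the data set optimised it on its own. The energies are the RGD1 data set's own, at B3LYP-D3/TZVP; the set assigned the saddle point to this reaction with a trained classifier and reports no path followed from it at a DFT level; bond orders and charges are ours, at B3LYP-D3(BJ)/def2-SVP on the data set's geometries. The calculation gives a 98.6 kcal/mol barrier in electronic energy at B3LYP-D3/TZVP in the gas phase (above the reactant as the data set optimised it on its own). Against that number, the blind forecast of 75.0 kcal/mol for the barrier in electronic energy at B3LYP-D3/TZVP in the gas phase (above the reactant as the data set optimised it on its own) came out 23.6 kcal/mol too low. Comparing the two sides, the calculation gives a reaction energy of 40.1 kcal/mol in electronic energy at B3LYP-D3/TZVP in the gas phase (between the molecules of the two sides, each as the data set optimised it on its own). For the back reaction, in which the small ring and the carbamic acid recombine, the calculation gives a reverse barrier of 58.5 kcal/mol in electronic energy at B3LYP-D3/TZVP in the gas phase (above the separate products, each as the data set optimised it on its own).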